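A: The forecaster saw the structures, the bonds that change, the level, the medium and what was asked. It saw no number of the calculation.

B: Then show me the drawing.

A: `C[C:3](=[CH2:8])[C:5](c1ccccc1F)=[N+:1]=[N-:4]>>C[C:3]1=[C:5](c2ccccc2F)[N:1]=[N:4][CH2:8]1`

B: And what is the step called?

A: The step drawn here, read from left to right, is a 1,5-electrocyclisation of a vinyldiazo compound to a 3H-pyrazole.

B: Read the atoms for me before we talk about energies.

A: C5 carries the diazo group and the fluorophenyl ring, with the fluorine on the ring carbon next to the one bonded to C5. C3 carries the methyl group and is double-bonded to the methylene end, C8. N1 is joined to C5, and N4 is the terminal nitrogen. In the drawing N1 has a formal plus and N4 a formal minus, and the product has neither.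

B: What has to change?

A: C8-N4 is the new bond. C8-C3 and C5-N1 drop to single bonds, and C3-C5 rises to a double bond. N1-N4 is drawn as a double bond on both sides.

B: Which atoms make up the ring?

A: C3, C5, N1, N4 and C8, in that order around it. The product holds a five-membered ring.

B: What did the forecaster make of all this?

A: The forecaster pictured a pericyclic closure in which the pi system would redistribute. It thought the fluorophenyl and methyl groups would stabilise the open diazo compound and raise the barrier. It assumed that the terminal nitrogen would stay reactive, since the aryl group should not stabilise the diazo carbon heavily.

B: Did it commit to anything definite?

A: It guessed a barrier and a length for the forming C8-N4 bond from that picture.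

B: And the look of the transition state?

A: The forecaster judged that it would be central. It reasoned that the pi redistribution should be advanced by then even with the sigma bond still long.

B: Then to the calculation. What stands at the top of the path?

A: The saddle point has a single imaginary frequency of 505i cm-1.

B: And the new bond?

A: The optimised structures give C8-N4 measuring 1.46 Å at the product end of the path and C8-N4 measuring 2.22 Å at the transition state. The forecast of 2.20 Å for C8-N4 is 0.02 Å shorter than the calculated value and counts as a hit.

B: What does it cost to get up there?

A: Unless something else is named, an energy here is a free energy (low modes after Grimme, 1 atm) at ωB97M-V/def2-TZVP on geometries from B3LYP-D3(BJ)/def2-SVP in the gas phase, and a barrier is counted from the minimum at the reactant end of the path.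

B: Does a continuum medium move the climb?

A: Going from the gas phase to the SMD (solvation model based on density) continuum model of acetonitrile at B3LYP-D3(BJ)/def2-SVP, in electronic energy, moves the barrier, counted from the reactant at its lowest located minimum, by 0.9 kcal/mol, which counts as about the same. Going from the gas phase to the SMD (solvation model based on density) continuum model of toluene at B3LYP-D3(BJ)/def2-SVP, in electronic energy, moves the barrier, counted from the reactant at its lowest located minimum, by 0.5 kcal/mol, which counts as about the same.

B: And with other functionals on the same structures?

A: Keeping the structures of the saddle point and of the minima on both sides as B3LYP-D3(BJ)/def2-SVP gave them, the barrier in free energy (low modes after Grimme, 1 atm) above the minimum at the reactant end of the path in the gas phase is 22.3 kcal/mol at B3LYP-D3(BJ)/def2-SVP, 22.3 kcal/mol at B3LYP-D3(BJ)/def2-TZVP, 23.8 kcal/mol at ωB97X-D/6-311+G(d,p), 24.6 kcal/mol at ωB97X-D/def2-TZVP and 23.3 kcal/mol at ωB97M-V/def2-TZVP. The blind forecast of 22.0 kcal/mol for the barrier in free energy (low modes after Grimme, 1 atm) above the minimum at the reactant end of the path at ωB97M-V/def2-TZVP//B3LYP-D3(BJ)/def2-SVP in the gas phase lies 1.3 kcal/mol under the calculated value and counts as a hit.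

B: Where does the step end, in energy?

A: It closes with a reaction energy in free energy (low modes after Grimme, 1 atm) between the minima at the two ends of the path at ωB97M-V/def2-TZVP//B3LYP-D3(BJ)/def2-SVP in the gas phase that comes to -16.2 kcal/mol. The path runs in one stage.

B: Now the bonds at the saddle point.

A: By bond order is meant the Wiberg bond order in the IAO basis, by charge the IAO charge, at B3LYP-D3(BJ)/def2-SVP. The structure has C8-N4 with a bond order of 0.42 at the transition state and C3-C5 with a bond order of 1.33. Beside them stand C8-C3 with a bond order of 1.46 and N1-N4 with a bond order of 2.11.

B: How far has the new bond come?

A: C8-N4 stands at 37% of its change in bond order. The blind forecast that the transition state would be central does not hold: this is an early transition state.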